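Groups on the reacting carbons come straight off the drawing: `CCC(=O)[C:3]1=[C:6](C(=O)OC)[C@H:5]2O[C@@H:9]1[CH:1]=[CH:2]2>>CCC(=O)[C:3]#[C:6]C(=O)OC.o1[cH:5][cH:2][cH:1][cH:9]1`. As drawn, from left to right, this step is a retro-Diels-Alder loss of an alkyne from a 7-oxanorbornadiene to a furan. C3 and C6 are the substituted alkene pair, and neither bears hydrogen. C3 carries the propanoyl group, a ketone with an ethyl end, attached through its carbonyl carbon. C6 carries the methyl ester group, also attached through its carbonyl carbon. Next door, C5 and C9 are the bridgeheads: each has one hydrogen and each is bonded to the bridging oxygen. C6 is joined to C5, and C3 to C9. C1 and C2 are the other alkene pair, each with one hydrogen and no substituent; C1 is joined to C9 and C2 to C5. The reactant `CCC(=O)[C:3]1=[C:6](C(=O)OC)[C@@H:5]2[CH:2]=[CH:1][C@H:9]1O2` is bicyclic: a six-membered carbon ring with a single oxygen atom bridging across it, and two five-membered rings sharing that oxygen. Two bonds break: C5-C6 and C9-C3. No bond forms as drawn, and the other changes are all changes of order. The oxygen has no label, and both of its bonds stay. No bond to hydrogen changes, and both carbonyl groups are drawn the same on the two sides. C3-C6 rises to a triple bond, which gives the alkyne `CCC(=O)[C:3]#[C:6]C(=O)OC`, with the ketone on C3 and the ester on C6. C5-C2 and C1-C9 gain double-bond character. C2-C1 drops to a single bond. The ring of C5, C2, C1, C9 and the oxygen is now the furan `[cH:1]1[cH:2][cH:5]o[cH:9]1`, with C5 and C9 as its carbons next to oxygen, each still bearing its hydrogen. Electronic energies in the gas phase, barriers from the reactant at its lowest located minimum; both levels on geometries from B3LYP-D3(BJ)/def2-SVP. This step's barrier is 36.8 kcal/mol at M06-2X/def2-TZVP and 40.6 kcal/mol at ωB97M-V/def2-TZVP: it moves by +3.8 kcal/mol. Among the 153 steps of its class computed alike the median move is +3.8 kcal/mol; between +3.4 kcal/mol and +4.3 kcal/mol lie eight of ten: this step lies inside that span. For a next step of this class computed alike: add the class's median to the barrier at M06-2X/def2-TZVP and allow for 0.5 kcal/mol: so near the sum came to the barrier at ωB97M-V/def2-TZVP in eight of ten or more of these steps. Tried on this step: 40.6 kcal/mol expected, 40.6 kcal/mol found at ωB97M-V/def2-TZVP: off by 0.0 kcal/mol, inside the allowance.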